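On seeing `C=[C:6]1O[N:2]=[C:7](N)[N:8]1C` beside `C=[C:6]1O[N:2]1/[C:7](N)=[N:8]/C`, the forecaster thought of a ring contraction. What can be read off the drawings alone? In the reactant C6 sits in a five-membered ring, bonded to the ring oxygen and to N8, and it bears an exocyclic methylene group. N8 bears a methyl group. C7 bears an amino group and stands between N8 and N2. In the product C6 keeps its oxygen, and a three-membered ring of C6, oxygen and N2 has appeared. C6-N2 forms and N8-C6 breaks. The reacting atoms C6, N2, C7 and N8 make up a ring of four atoms at the transition state.

How did the reasoning go from there? The forecaster pictured C6 bound to both nitrogens at once in that four-membered arrangement. It reasoned that the migrating carbon would find poor overlap with both partners, so that the barrier should be high. The forecaster thought that the methylene group on C6 and the amino group on C7 would give some help, but that this help would not remove the cost of the four-centre geometry. The forecaster argued that the three-membered ring of the product should lie above the five-membered ring in energy, so that the step should be uphill. From this it concluded that the transition state would be late. The new bond was expected to be already fairly short and the old bond was expected to be well stretched.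

What has to be known before anything else? Where the two bonds stand at the saddle point. For the new bond, the reference is a C6-N2 distance of 1.38 Å at the product end of the path. On the way there the calculation gives a C6-N2 distance of 1.75 Å at the transition state. On this length: the forecast of 1.92 Å for C6-N2 was 0.17 Å too long.

And the bond that is given up? It starts from an N8-C6 distance of 1.40 Å at the reactant end of the path. At the saddle point the calculation gives an N8-C6 distance of 2.04 Å at the transition state. On this length: the forecast of 2.12 Å for N8-C6 was 0.08 Å too long, which counts as a hit.

Lengths alone leave open how much bonding is left in each contact. What measure is used for that? For what comes next, charges are IAO charges and bond orders are Wiberg bond orders in the IAO basis, at B3LYP-D3(BJ)/def2-SVP. The calculation gives a bond order of 0.52 for C6-N2 at the transition state and a bond order of 0.34 for N8-C6. The two bonds of the amidine unit take part as well, with a bond order of 1.56 for N8-C7 and a bond order of 1.10 for C7-N2. Does the path show any pause between these changes? According to the calculation, along the path the bonds change in one stage, and it gives a synchronicity of 0.84 at the transition state.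

How far has each bond come, counted against its whole change? By the calculation, C6-N2 stands at 50% of its change in bond order at the transition state, and N8-C6 stands at 69% of its change in bond order. As an average, the two forming and breaking bonds have made 59% of their change in bond order on average. On the position of the saddle point: the blind forecast that the transition state would be late does not hold: the transition state is central.

Does charge move with the migrating carbon? The calculation gives C6 with a charge of 0.29 e at the reactant end of the path and C6 with a charge of 0.37 e at the transition state. The nitrogen that is left is found as N8 with a charge of -0.16 e at the reactant end of the path and N8 with a charge of -0.31 e at the transition state. The nitrogen that receives the carbon is found as N2 with a charge of -0.22 e at the reactant end of the path and N2 with a charge of -0.27 e at the transition state.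

Now the energies can be asked for, and a convention is needed: energies are given in electronic energy at ωB97M-V/def2-TZVP//B3LYP-D3(BJ)/def2-SVP in the gas phase, unless something else is named, and a barrier is counted from the minimum at the reactant end of the path. Where does the product lie? The calculation gives a reaction energy of 42.2 kcal/mol in electronic energy between the minima at the two ends of the path at ωB97M-V/def2-TZVP//B3LYP-D3(BJ)/def2-SVP in the gas phase. How high is the saddle point, and does the answer depend on the functional? One functional gives a barrier of 82.3 kcal/mol in electronic energy above the minimum at the reactant end of the path at B3LYP-D3(BJ)/def2-SVP in the gas phase. A second gives a barrier of 83.2 kcal/mol in electronic energy above the minimum at the reactant end of the path at M06-2X/def2-TZVP//B3LYP-D3(BJ)/def2-SVP in the gas phase. The third gives a barrier of 81.5 kcal/mol in electronic energy above the minimum at the reactant end of the path at ωB97M-V/def2-TZVP//B3LYP-D3(BJ)/def2-SVP in the gas phase. On the barrier: the blind forecast of 42.0 kcal/mol for the barrier in electronic energy above the minimum at the reactant end of the path at ωB97M-V/def2-TZVP//B3LYP-D3(BJ)/def2-SVP in the gas phase was 39.5 kcal/mol too low.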